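Start with what is drawn: `[CH3:1][OH:6].COc1cccc(/[CH:7]=[N:8]/C)c1>>[CH2:1]=[O:6].COc1cccc([CH2:7][NH:8]C)c1`. C1 carries O6 and three hydrogens, among them H1, and O6 carries H6. On the other partner, C7 carries one hydrogen and a benzene ring with a methoxy group meta to C7. N8 carries a methyl group and is joined to C7 by a double bond. The step drawn here, read from left to right, is an uncatalysed transfer of two hydrogens from an alcohol to an imine. Which bonds must change? H1-C1 and O6-H6 break, while H1-C7 and H6-N8 form. C1-O6 rises to a double bond and C7-N8 drops to a single bond.

The forecaster reasoned that the lone pair on N8 would take up H6 readily and that this motion should lead along the path. It expected the passage of H1 from C1 to C7 to be the hard part, since a carbon-hydrogen bond of an alcohol should be poorly hydridic. The forecaster argued that the ring would give modest help, since a meta methoxy group could not conjugate directly with C7. It reasoned that no catalyst would polarize either partner, so the barrier should be high. The forecaster expected the transition state to lie roughly midway, with the proton largely across and the hydride in flight. It reasoned that the motion would run through a single saddle, so the path should have one stage.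

Each of these claims now needs checking against numbers. The level is B3LYP-D3(BJ)/def2-SVP in the gas phase and the energies are given in electronic energy, unless something else is named; a barrier is counted from the complex of the two partners. By bond order is meant the Wiberg bond order in the IAO basis.

Where does H6 stand between O6 and N8, and is H1 still on C1? In the calculation, at 1% of the stretch of the path in which the bonds change the electronic energy at B3LYP-D3(BJ)/def2-SVP in the gas phase is 16.1 kcal/mol above the complex of the two partners, with H1-C7 at 1.97 Å (bond order 0.04), H6-N8 at 1.57 Å (0.17), H1-C1 at 1.11 Å (0.91), O6-H6 at 0.99 Å (0.71).

Where on the stretch does the saddle lie? The transition state comes at 45% of the stretch of the path in which the bonds change. How high is it? The calculation gives a barrier of 40.9 kcal/mol in electronic energy above the complex of the two partners at ωB97M-V/def2-TZVP//B3LYP-D3(BJ)/def2-SVP in the gas phase. The path itself has a barrier of 36.2 kcal/mol in electronic energy above the complex of the two partners at B3LYP-D3(BJ)/def2-SVP in the gas phase. The blind forecast of 40.0 kcal/mol for the barrier in electronic energy above the complex of the two partners at B3LYP-D3(BJ)/def2-SVP in the gas phase was 3.8 kcal/mol too high.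

How far have the four bonds come at that saddle? The blind forecast that the transition state would be central holds: the four forming and breaking bonds have made 56% of their change in bond order at the transition state, on average: by that measure (under 40% early, over 60% late) it is central; where it lies on the way, in per cent of the stretch, is another measure. Does O6-H6 stand level with H1-C1 there? O6-H6 is further along than H1-C1 at the transition state.

In what order do H6-N8 and H1-C7 change? The blind forecast that H6-N8 would change before H1-C7 along the path holds: along the path H1-C7 lags behind H6-N8. H6-N8 reaches half of its change at 32% of the stretch of the path in which the bonds change, and H1-C7 reaches half of its change at 52% of that stretch. What of the two bonds that break, O6-H6 and H1-C1? Along the path O6-H6 changes before H1-C1. And H6-N8 against H1-C1? Along the path H6-N8 changes before H1-C1.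

Is the course of the whole stretch broken into parts? The blind forecast that the path would run in one stage holds: along the path the bonds change in one stage.

What is left of H1-C1 and O6-H6 at the far edge of the stretch, and has H1 settled on C7? At 98% of the stretch of the path in which the bonds change the electronic energy at B3LYP-D3(BJ)/def2-SVP in the gas phase is 18.7 kcal/mol above the complex of the two partners, with H1-C7 at 1.13 Å (bond order 0.85), H6-N8 at 1.02 Å (0.87), H1-C1 at 1.98 Å (0.06), O6-H6 at 1.88 Å (0.04). The point at 98% of that stretch is not the path's end: its energy stands 4.6 kcal/mol above the minimum at the product end of the path. The step has a reaction energy in electronic energy between the minima at the two ends of the path at B3LYP-D3(BJ)/def2-SVP in the gas phase that comes to 14.1 kcal/mol.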